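`C[Si](C)(C)C[C:7](=[CH2:9])[CH-:1][N+:6]#[C:5]C`

A methyl group sits on C5 and a trimethylsilylmethyl group on C7 in the reaction `C[Si](C)(C)C[C:7](=[CH2:9])[CH-:1][N+:6]#[C:5]C>>C[Si](C)(C)C[C:7]1=[CH:1][N:6]=[C:5](C)[CH2:9]1`. The step drawn here, read from left to right, is a 1,5-electrocyclisation of a C-vinyl nitrile ylide.

How are the reacting atoms joined in the reactant? They form an open chain of five atoms: C9, C7, C1, N6, C5. C9 is a methylene end, joined to C7 by a double bond. C7 carries the trimethylsilylmethyl group and is joined to C1 by a single bond. C1 bears one hydrogen and a formal negative charge. N6 bears a formal positive charge and is joined to C5 by a triple bond. C5 carries the methyl group, and its only other neighbour is N6.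

Which bonds change? The two ends of the chain, C5 and C9, share no bond in the reactant, and C5-C9 is the one bond that forms in this step. C7-C9 drops to a single bond. C1-C7 rises to a double bond. C5-N6, triple as drawn in the reactant, is a double bond in the product. No bond breaks, and the bonds within the methyl group and the trimethylsilylmethyl group stay as drawn.

What is new in the product? It has a five-membered ring of four carbons and one nitrogen, closed by C5-C9. C9 is now a ring methylene between C5 and C7. C1 and N6 bear no formal charge in the product. C5 keeps the methyl group, and C7 keeps the trimethylsilylmethyl group.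

Barriers from the reactant at its lowest located minimum, in electronic energy, in the gas phase, on geometries optimised at B3LYP-D3(BJ)/def2-SVP.

This step's barrier is 14.1 kcal/mol at B3LYP-D3(BJ)/def2-SVP and 13.3 kcal/mol at B3LYP-D3(BJ)/def2-TZVP: it moves by -0.8 kcal/mol. Eight of ten of the 65 steps of its class computed alike show a move between -1.2 kcal/mol and -0.5 kcal/mol, with a median of -0.7 kcal/mol: this step lies inside that span. The barrier at B3LYP-D3(BJ)/def2-SVP with the class's median added came within 0.5 kcal/mol of the barrier at B3LYP-D3(BJ)/def2-TZVP in eight of ten or more of these steps: allow for as much on a next step of the class. This step's own sum, 13.4 kcal/mol, misses its barrier at B3LYP-D3(BJ)/def2-TZVP by 0.1 kcal/mol: within the allowance; without the median added the miss is 0.8 kcal/mol; this step is one of the 65 steps counted.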